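Notes to self on the ring opening of `CC1(C)N[C:8](C)(C)[CH:6]1[OH:4]` to `CC(C)NC(C)(C)C=O`. What the forecaster could see: the two drawn structures, the list of bonds that change, the method and the medium, and the questions asked. What it had no access to: any energy, any length, any bond order from the calculation.

What the drawings alone say. The reactant is a ring of four atoms, one nitrogen and three carbons. The two carbons next to nitrogen each carry two methyl groups, and C6 carries the hydroxyl group, O4 with H4 on it. In the product the ring is gone. C8-C6 breaks. O4-H4 breaks. C8-H4 forms. C6-O4 rises to a double bond, so C6 ends up as an aldehyde carbon, and C8 ends up as the middle carbon of an isopropyl group on nitrogen. The reacting atoms H4, O4, C6 and C8 close a ring of four atoms at the transition state. With labels: `CC1(C)N[C:8](C)(C)[CH:6]1[OH:4]>>CC(C)(N[CH:8](C)C)[CH:6]=[O:4]`.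

Now the forecaster's line of thought, shortened. The forecaster reasoned that a hydrogen passed across so cramped a ring would have to travel at an angle a long way from linear, so the barrier should be high. It expected two things to take something off that cost. The forecaster thought that cutting open the small ring would give energy back. It also reasoned that C8 would be helped by its methyl groups and the neighbouring nitrogen while it takes on carbanion-like or radical-like character; that is right for a radical but probably wrong for a carbanion, which such donor groups do not usually stabilise. Weighing these, the forecaster settled on its expected barrier. For the geometry, the forecaster pictured H4 roughly midway in its transfer, and it thought H4 would still sit somewhat closer to O4. The forecaster argued that the oxygen-hydrogen bond should be the stiffer one. The changes in bond order were expected to be spread about evenly over the bonds, so the forecaster judged that the transition state would be central.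

On to the calculation, geometry to begin with. The hydroxyl bond starts from an O4-H4 distance of 0.97 Å at the reactant end of the path, and the saddle point has an O4-H4 distance of 1.32 Å at the transition state. The forecast of 1.22 Å for O4-H4 is 0.10 Å shorter than the calculated value and counts as a hit. The new bond to carbon is the next one to look at. The optimised saddle point shows a C8-H4 distance of 1.50 Å, on the way to a C8-H4 distance of 1.11 Å at the product end of the path. For this length, the blind forecast of 1.45 Å for C8-H4 at the transition state is 0.05 Å shorter than the calculated value and counts as a hit. The ring bond was not among the lengths asked for, but I want it in my notes: it goes from a C8-C6 distance of 1.57 Å at the reactant end of the path to a C8-C6 distance of 1.93 Å at the transition state.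

How far has each bond come? A convention to fix beforehand: the charges are IAO charges and the bond orders are of Wiberg's kind, in the IAO basis. For the hydroxyl bond, O4-H4 has covered 71% of the way to its product bond order at the transition state. For the ring bond, C8-C6 has covered 51% of the way to its product bond order. For the new bond to carbon, C8-H4 has covered 21% of the way to its product bond order. These changes in bond order are spread less evenly than the forecaster expected. Over the set, on average the three forming and breaking bonds stand at 48% of their change in bond order, and the calculation also reports a synchronicity of 0.72 at the transition state. As to where the saddle point lies, the blind forecast that the transition state would be central holds: the transition state is central.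

The energy comes at the end. Convention: barriers are counted from the minimum at the reactant end of the path; unless something else is named they are given in electronic energy, in the gas phase, at B3LYP-D3(BJ)/def2-SVP. Between the two ends, the step has a reaction energy of -8.7 kcal/mol in electronic energy between the minima at the two ends of the path at B3LYP-D3(BJ)/def2-SVP in the gas phase. Three values for the climb go into these notes. One is a barrier in electronic energy above the minimum at the reactant end of the path at M06-2X/def2-TZVP//B3LYP-D3(BJ)/def2-SVP in the gas phase that comes to 79.5 kcal/mol. Another is a barrier in electronic energy above the minimum at the reactant end of the path at ωB97M-V/def2-TZVP//B3LYP-D3(BJ)/def2-SVP in the gas phase that comes to 79.5 kcal/mol. The third is a barrier in electronic energy above the minimum at the reactant end of the path at B3LYP-D3(BJ)/def2-SVP in the gas phase that comes to 76.9 kcal/mol. The blind forecast of 52.0 kcal/mol for the barrier in electronic energy above the minimum at the reactant end of the path at B3LYP-D3(BJ)/def2-SVP in the gas phase lies 24.9 kcal/mol under the calculated value.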